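I start with what the forecaster could see. It could see the structures, the bonds that change, the level, the medium and the question. It could see no number from the calculation. I look at the same drawing now, and I hold back the results.

The step as drawn is `Br[C:7]([CH:5]=[CH2:8])=[CH2:9].FC(F)(F)c1cccc(C[CH:3]=[O:6])c1>>FC(F)(F)c1cccc(C[C@@H:3]2[CH2:8][CH:5]=[C:7](Br)[CH2:9][O:6]2)c1`.

As drawn, from left to right, this step is a hetero-Diels-Alder reaction of a diene with a heterodienophile.

Partner A is `[CH2:8]=[CH:5][C:7](=[CH2:9])Br`, which bears C5, C7, C8 and C9, and partner B is `[O:6]=[CH:3]Cc1cccc(C(F)(F)F)c1`, which bears C3 and O6.

I fix the atoms. The chain of partner A runs C8, C5, C7, C9, with C8 and C9 at its two ends. The bromine sits on C7. C3 is the aldehyde carbon of partner B, and O6 is its oxygen. A methylene links C3 to the aryl ring, and the trifluoromethyl group sits on that ring. Two bonds form: C8-C3 and C9-O6. C3-O6 drops to a single bond. C8-C5 and C7-C9 drop to single bonds. C5-C7 rises to a double bond. So a six-membered ring closes, holding O6, C3, C8, C5, C7 and C9. The bromine stays on C7. The path in question is the exo one.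

Now the forecaster's reasoning. The forecaster reasoned that a simple aldehyde and an unactivated diene would make a demanding thermal pair. It judged the trifluoromethyl group too remote from the carbonyl to help more than modestly. The forecaster reasoned that bringing two molecules together would add a free-energy cost of its own. The forecaster concluded with one figure for the barrier. For the geometry, the forecaster expected C8-C3 to be the more developed contact. It reasoned that the bromine on C7 would give C9 more positive character. C9-O6 should therefore be the trailing contact and the longer of the two. The forecaster guessed one length for each contact. The forecaster concluded that the transition state would be central, with C8-C3 moderately advanced and C9-O6 still long.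

I turn to the calculation. One convention comes before any energy: unless something else is named, an energy here is a free energy (harmonic, 1 M) at ωB97M-V/def2-TZVP on geometries from B3LYP-D3(BJ)/def2-SVP in the gas phase and a barrier is counted from the separated molecules.

How high is the step? The calculation arrives at a barrier of 39.3 kcal/mol in free energy (harmonic, 1 M) above the separated molecules at ωB97M-V/def2-TZVP//B3LYP-D3(BJ)/def2-SVP in the gas phase.

The blind forecast of 35.0 kcal/mol for the barrier in free energy (harmonic, 1 M) above the separated molecules at ωB97M-V/def2-TZVP//B3LYP-D3(BJ)/def2-SVP in the gas phase lies 4.3 kcal/mol under the calculated value.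

For the step as a whole I write down a -12.1 kcal/mol reaction energy in free energy (harmonic, 1 M) between the separate, relaxed molecules of the two sides at ωB97M-V/def2-TZVP//B3LYP-D3(BJ)/def2-SVP in the gas phase.

I move to the saddle point and its two contacts. The carbon-carbon contact comes out with C8-C3 at 2.06 Å at the transition state.

The forecast of 2.02 Å for C8-C3 is 0.04 Å shorter than the calculated value and counts as a hit.

The finished ring has C8-C3 at 1.53 Å at the product end of the path.

On the oxygen side the optimised structure has C9-O6 at 2.02 Å at the transition state.

The forecast of 2.40 Å for C9-O6 is 0.38 Å longer than the calculated value.

The finished ring has C9-O6 at 1.41 Å at the product end of the path.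

Now the electrons. Which partner gives, and which takes? Partner A offers the HOMO of partner A at -6.8 eV at B3LYP-D3(BJ)/def2-SVP, and partner B offers the LUMO of partner B at -1.1 eV at B3LYP-D3(BJ)/def2-SVP. That pairing spans a gap of 5.7 eV from the HOMO of partner A to the LUMO of partner B at B3LYP-D3(BJ)/def2-SVP. The reverse pairing spans a gap of 5.9 eV from the HOMO of partner B to the LUMO of partner A at B3LYP-D3(BJ)/def2-SVP.

I need one more convention here: charges are IAO charges and bond orders are Wiberg bond orders in the IAO basis, at B3LYP-D3(BJ)/def2-SVP.

Partner A has given up 0.19 e of charge at the transition state, and partner B has taken up 0.19 e of charge at the transition state.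

Next I check the old bonds at the saddle point. In the chain of partner A I read a bond order of 1.40 for C5-C7 at the transition state, a bond order of 1.43 for C8-C5 and a bond order of 1.45 for C7-C9. The carbonyl shows a bond order of 1.45 for C3-O6. The new bonds show a bond order of 0.46 for C8-C3 and a bond order of 0.36 for C9-O6.

How far have the forming bonds come? C8-C3 has made 46% of its change in bond order, and C9-O6 has made 37% of its change in bond order.

The two forming bonds have made 42% of their change in bond order on average.

The same point carries a synchronicity of 0.89 at the transition state.

The path has a single stage.

The blind forecast that the transition state would be central holds: the saddle point is central.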